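Which groups sit on and next to the reacting atoms in `CCC[CH2:3][OH:4].FC(F)[C:7](C(F)(F)F)=[O:1]>>CCC[CH:3]=[O:4].FC(F)[C@H:7](C(F)(F)F)[OH:1]`?

As drawn, from left to right, this step is an uncatalysed transfer of two hydrogens from an alcohol to a carbonyl group.

In the alcohol `CCC[CH2:3][OH:4]`, C3 carries a propyl chain, the oxygen O4 and two hydrogens, one of them named H3, and O4 carries H4. In the ketone `[O:1]=[C:7](C(F)F)C(F)(F)F`, the carbonyl carbon C7 is double-bonded to O1 and carries a difluoromethyl group and a trifluoromethyl group. The five fluorines of the ketone sit on the two carbons next to C7.

Where do the named hydrogens end up? H3 passes from C3 to C7: H3-C3 breaks and H3-C7 forms. H4 passes from O4 to O1: O4-H4 breaks and H4-O1 forms.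

What becomes of the carbon-oxygen bonds? C3-O4 rises to a double bond, giving the aldehyde `CCC[CH:3]=[O:4]`, in which C3 holds the propyl chain and one hydrogen. C7-O1 drops to a single bond, giving the alcohol `O[C@H](C(F)F)C(F)(F)F`.

What does C7 carry in that alcohol? It carries four different groups: H3, the hydroxyl group made of O1 and the former H4, the difluoromethyl group and the trifluoromethyl group. The structure is drawn as one enantiomer.

Nothing was optimised in a solvent model: the gas-phase geometries are kept, and the energy in such a model is computed on them as they are; one level serves throughout, B3LYP-D3(BJ)/def2-SVP, and the energies are electronic; each barrier stands above the separated molecules.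

From a conductor-like polarizable continuum model of acetonitrile to the SMD (solvation model based on density) continuum model of acetonitrile this step's barrier goes from 11.0 kcal/mol to 9.9 kcal/mol: the change of model shifts the barrier by -1.1 kcal/mol.

Across the 249 steps counted in this class, the shifts centre on a median of -0.8 kcal/mol, with eight of ten inside -1.0 kcal/mol to -0.5 kcal/mol; this step belongs to those counted and lies below that span.

Turning to a further step of this class, the class's rule gives that step's barrier in the SMD model of acetonitrile as the one in the conductor-like model of acetonitrile less 0.8 kcal/mol; the margin that goes with the estimate is 0.3 kcal/mol (so far does the span reach from its median); such a margin leaves each model's own error aside.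

Worked through for this step, 11.0 kcal/mol less 0.8 kcal/mol equals 10.2 kcal/mol, beside 9.9 kcal/mol computed in the SMD model of acetonitrile, and that leaves 0.3 kcal/mol, inside the margin; without the 0.8 kcal/mol of the rule the gap is 1.1 kcal/mol; the margin goes by the span's longer side, so a step past the end that lies nearer the median may still be inside it. On the same geometries the more reliable ωB97M-V/def2-TZVP puts this step's gas-phase barrier 10.2 kcal/mol higher than B3LYP-D3(BJ)/def2-SVP does.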